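What barrier does the calculation give for the step `C1OC[CH2:5][O:7]1>>C1OC[C-:5]=[O+:7]1.[H][H]`, where does that barrier stand among the steps of its class, and what allowance does a next step of that class need? The bonds to be made and broken are these: H5a-H5b forms, and C5-H5a and C5-H5b break, all in the same step. By its class are meant the steps of two public data sets, computed anew, that share its pattern of bonds formed, broken and changed in order between the same elements. The reactant is a saturated five-membered ring of three carbons and two oxygens. Going round the ring from C5, one meets O7, then an unlabelled methylene carbon that stands between the two oxygens, then the other ring oxygen, then a further unlabelled methylene carbon that closes the ring at C5. C5 is itself a methylene carbon: it bears H5a and H5b and has single bonds to O7 and to that neighbouring ring carbon. O7 is an ether oxygen with two single bonds, one to C5 and one to the carbon between the oxygens. The ring carries no substituent, and the hydrogens on the two unlabelled carbons keep their bonds. H5a and H5b both start on C5, so the new bond joins two hydrogens of one carbon, and they leave as a molecule of dihydrogen. At the saddle point C5, H5a and H5b form a ring of three atoms, and C5-O7 lies outside that ring. In the other product C5-O7 rises to a double bond, C5 bears no hydrogen and a formal negative charge, and O7 bears a formal positive charge, within the ring that the reactant already had. Geometries from B3LYP-D3(BJ)/def2-SVP; on them electronic energies in the gas phase, barriers from the minimum at the reactant end of the path. 90.4 kcal/mol at M06-2X/def2-TZVP, 87.5 kcal/mol at ωB97M-V/def2-TZVP: this step's barrier moves by -2.9 kcal/mol between the two. Of its class 75 steps are computed alike: for them that move has a median of -2.8 kcal/mol, and eight of ten lie between -3.0 kcal/mol and -2.5 kcal/mol: this step lies inside that span. For a next step of this class computed alike: add the class's median to the barrier at M06-2X/def2-TZVP and allow for 0.3 kcal/mol: in eight of ten or more of these steps the sum lay that near the barrier at ωB97M-V/def2-TZVP. For this step too the sum came within the allowance: 87.6 kcal/mol, 0.1 kcal/mol from its barrier at ωB97M-V/def2-TZVP; taken as it is, the barrier at M06-2X/def2-TZVP misses that at ωB97M-V/def2-TZVP by 2.9 kcal/mol; this step is itself among the 75 steps counted.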